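What does this step cost, and what does its transition state look like: `CC(C)[C:5](=[O:4])[N:6](C)[Si:8](C)(C)C>>CC(C)/[C:5]([O:4][Si:8](C)(C)C)=[N:6]\C`?

The forecaster could see the two structures, the bonds that change, the level and the medium, and it could see no number of the calculation. Read the drawing with me in the same way. On the left, C5 carries an isopropyl group and a double bond to O4, and N6 carries a methyl group and Si8, which bears three methyl groups. On the right, Si8 is bound to O4, and C5 has a double bond to N6. So Si8-O4 forms and Si8-N6 breaks, while N6-C5 rises to a double bond and C5-O4 drops to a single bond.

As drawn, from left to right, this step is a 1,3-shift of a silyl group from nitrogen to oxygen.

The forecaster pictured Si8 bound to N6 and O4 at once. It expected silicon to tolerate that expansion of coordination. The forecaster reasoned that the N6-C5-O4 angle would have to close toward silicon, so that a barrier should remain. Both silicon distances should stand stretched beyond their normal bonding values at the transition state. The forecaster judged that the transition state should sit near the middle of the path. It guessed one value for each distance and one for the barrier.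

Now we can go through the calculation, beginning with the bond that breaks. You can trace Si8-N6 at 1.82 Å at the reactant end of the path through to Si8-N6 at 2.05 Å at the transition state. The forecast of 2.05 Å for Si8-N6 came out exactly right, which counts as a hit.

Turn to the oxygen side, where the calculation places Si8-O4 at 1.72 Å at the product end of the path and Si8-O4 at 1.98 Å at the transition state. The forecast of 2.00 Å for Si8-O4 came out 0.02 Å too long, which counts as a hit.

Next come the bond orders. The bond orders are of Wiberg's kind, in the IAO basis and the charges are IAO charges, at B3LYP-D3(BJ)/def2-SVP. Around Si8, the optimised structure carries an Si8-O4 bond order of 0.41 at the transition state and an Si8-N6 bond order of 0.45. The bonds from C5 to its two heteroatoms show an N6-C5 bond order of 1.54 and a C5-O4 bond order of 1.30.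

Now ask how far the two bonds at silicon have come. Si8-O4 has made 56% of its change in bond order, and Si8-N6 has made 43% of its change in bond order. On average the two forming and breaking bonds stand at 50% of their change in bond order, with a synchronicity of 0.86 at the transition state. The blind forecast that the transition state would be central holds: this is a central transition state. The path runs in two stages through a single transition state, with no minimum between them.

Look at the atoms themselves next, each read at two points of the path. Silicon carries 1.19 e on Si8 at the reactant end of the path and 1.21 e on Si8 at the transition state. For the nitrogen the pair is -0.43 e on N6 at the reactant end of the path and -0.35 e on N6 at the transition state. For the oxygen the pair is -0.51 e on O4 at the reactant end of the path and -0.54 e on O4 at the transition state.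

That leaves the cost you asked about. Unless something else is named, an energy here is an electronic energy at ωB97X-D/def2-SVP on geometries from B3LYP-D3(BJ)/def2-SVP in the gas phase, and a barrier is counted from the minimum at the reactant end of the path. Compare the two ends of the path and you meet a reaction energy in electronic energy between the minima at the two ends of the path at ωB97X-D/def2-SVP//B3LYP-D3(BJ)/def2-SVP in the gas phase that comes to 5.1 kcal/mol. The climb itself comes out as a barrier of 17.1 kcal/mol in electronic energy above the minimum at the reactant end of the path at ωB97X-D/def2-SVP//B3LYP-D3(BJ)/def2-SVP in the gas phase. The blind forecast of 25.0 kcal/mol for the barrier in electronic energy above the minimum at the reactant end of the path at ωB97X-D/def2-SVP//B3LYP-D3(BJ)/def2-SVP in the gas phase came out 7.9 kcal/mol too high.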